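Which groups sit on the atoms that react in `C[C@@H:7]1[CH2:6][C:3](CC#N)=[N:9]1>>C/[CH:7]=[N:9]/[C:3](CC#N)=[CH2:6]`? C7 carries a methyl group and one hydrogen, and it is drawn as a stereocentre. C6 is a methylene carbon with two hydrogens, bonded to C7 on one side and to C3 on the other. C3 has no hydrogen; it carries a cyanomethyl group, a methylene carbon that leads out to the cyano group. N9 has no hydrogen either and no substituent of its own: it is bonded to C3 and to C7.

What kind of skeleton is this? The reactant is a ring of four atoms, three carbons and one nitrogen. It has a single double bond, and that bond joins a ring carbon to the ring nitrogen. Neither structure carries a formal charge.

What does the product look like? The structure `[CH2:6]=[C:3](CC#N)/[N:9]=[CH:7]/C` has no ring. Read along its chain, it runs from the methyl group to C7, then to N9, then to C3, and C3 ends in C6, now a terminal methylene. The cyanomethyl group is still on C3.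

Which bonds must change to get from one to the other? One bond is lost and none is made between atoms that were unconnected: C6-C7 breaks. The remaining changes lie in the bonds of the former ring. C6-C3 rises to a double bond. N9-C7 rises to a double bond. C3-N9 drops to a single bond.

What happens to the hydrogens and the stereocentre? No hydrogen moves: C7 keeps its one hydrogen and C6 keeps its two. C7 is no stereocentre in the product, where it is a doubly bonded carbon with a methyl group and a hydrogen. The cyano group is untouched as drawn.

How high is the saddle point between these two structures?

Energies are electronic, at B3LYP-D3(BJ)/def2-SVP; the barrier is counted from the minimum at the reactant end of the path; each number in a solvent rests on single points at the gas-phase geometries and is set against the gas phase; 0.5 kcal/mol or less counts as about the same. For this ring opening the calculation finds a barrier of 32.1 kcal/mol in the gas phase. The conductor-like model raises the barrier by 0.1 kcal/mol in acetonitrile and leaves it unchanged to the tenth of a kcal/mol in toluene: both count as about the same as in the gas phase. SMD raises the barrier by 0.9 kcal/mol in acetonitrile and raises it by 0.7 kcal/mol in toluene. Between the conductor-like model and SMD the barrier differs most for acetonitrile: by 0.8 kcal/mol, SMD's being the higher.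

Charges are IAO charges. The labelled atoms are C3, C6, C7 and N9, the ring atoms as drawn; at them C6-C7 breaks, C6-C3 rises to a double bond, N9-C7 rises to a double bond and C3-N9 drops to a single bond. The labelled atoms bear 0.11 e more charge, whatever its sign, at the transition state than at the reactant end of the path. Of every 100 steps computed alike whose labelled atoms bear over 0.10 e more charge, signs aside, at the transition state, acetonitrile in the conductor-like model lowers the barrier in 64, leaves it about the same in 20 and raises it in 16: this step is one of the 20 with about the same barrier; in SMD acetonitrile raises this step's barrier.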